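Two bonds at silicon have to be made and broken in the reaction `C/[C:4](=[CH:1]/[C:9](CC#N)=[O:6])[O:5][Si:2](C)(C)C>>C[C:4](/[CH:1]=[C:9](/CC#N)[O:6][Si:2](C)(C)C)=[O:5]`: O6-Si2 forms and O5-Si2 breaks. Si2 carries its three methyl groups unchanged from one side to the other, so the trimethylsilyl group is the unit that travels, from oxygen O5 to oxygen O6. Those two oxygens are the ends of one chain of five atoms, O5, C4, C1, C9 and O6, with three carbons between them. In the reactant as drawn, O5 is bonded to both C4 and Si2, C4 is double-bonded to C1, and C9 is a ketone carbon with O6 as its carbonyl oxygen. The drawn reactant is therefore a silyl enol ether whose double bond carries a ketone at C1. The product as drawn reads the other way round: O6 is the oxygen bonded to silicon, C9 is double-bonded to C1, and C4 is the ketone carbon with O5 as its carbonyl oxygen.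

Silicon cannot change oxygens on its own. The four bonds along the chain exchange their roles: C9-C1 rises to a double bond, C4-O5 rises to a double bond, O6-C9 drops to a single bond and C1-C4 drops to a single bond. No carbon-carbon bond forms or breaks. C4 keeps its methyl group, C9 keeps its cyanomethyl group, and C1 keeps its single hydrogen. Those two groups are the one difference between the ends of the chain, and the cyano group lies outside the atoms that change. Neither side carries a formal charge, and neither side as drawn holds a ring. The step is one transfer between two neutral, open-chain isomers, and it passes through one saddle point.

No structure was relaxed in a solvent: each number there rests on single points at the gas-phase geometries and is set against the gas phase; energies are electronic, at B3LYP-D3(BJ)/def2-SVP, the barrier counted from the minimum at the reactant end of the path; 0.5 kcal/mol or less counts as about the same. The silyl transfer has a barrier of 11.0 kcal/mol in the gas phase. In kcal/mol, acetonitrile moves the barrier 0.0 in the conductor-like model and down 0.4 in SMD, toluene 0.0 and down 0.2: none by more than 0.5, so all four count as about the same as in the gas phase. Charges are IAO charges. The labelled atoms as drawn are O5, C4, C1, C9, O6 and Si2, and the bonds that change at them are O6-Si2, which forms, O5-Si2, which breaks, and C9-C1, C4-O5, O6-C9 and C1-C4, which change their order. The labelled atoms bear about as much charge, whatever its sign, at the transition state as at the reactant end of the path: within 0.10 e. In every 100 of the 8,461 steps computed alike whose labelled atoms bear about as much charge, signs aside, at the transition state, within 0.10 e, acetonitrile in the conductor-like model lowers the barrier in 54, raises it in 13 and leaves it about the same in 33: this step belongs to the 33 with about the same barrier; in SMD acetonitrile leaves this step's barrier about the same.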